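In `C[N-:5][N+:1]#[C:3]C(F)(F)F.CN(C)[C:2]#[N:9]>>CN(C)[c:2]1[n:5](C)[n:1][c:3](C(F)(F)F)[n:9]1` the bonds to make are C3-N9 and N5-C2, and the triple bonds to open are C3-N1 and N9-C2. The step drawn here, read from left to right, is a 1,3-dipolar cycloaddition of a nitrile imine to a nitrile.

Take the nitrile imine `C[N-:5][N+:1]#[C:3]C(F)(F)F` atom by atom. Its three reacting atoms form a chain: N5, N1 and C3. N5 carries a methyl group and the formal negative charge, and a single bond joins it to N1. N1 carries the formal positive charge, and a triple bond joins it to C3. C3 bears a trifluoromethyl group, its one other neighbour.

The nitrile `CN(C)[C:2]#[N:9]` brings two reacting atoms, C2 and N9, joined by a triple bond. C2 carries a dimethylamino group, attached through that group's nitrogen. N9 is the bare end of the cyano group, with nothing attached to it but C2. No hydrogen stands on any of the five reacting atoms.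

The labels give the pairing. N5, the nitrogen with the methyl group, joins C2, the carbon with the dimethylamino group. C3, the carbon with the trifluoromethyl group, joins the bare nitrogen N9. Nothing leaves either molecule: every atom of both partners is found again in the product.

The product `CN(C)[c:2]1[n:9][c:3](C(F)(F)F)[n:1][n:5]1C` is a five-membered ring of three nitrogens and two carbons, closed by the new bonds C3-N9 and N5-C2, with C3-N1 and N9-C2 now ring bonds. It has no formal charges as drawn. N5 keeps its methyl group, C2 its dimethylamino group and C3 its trifluoromethyl group, while N1 and N9 bear no substituent.

Barriers from the separated molecules, in electronic energy, in the gas phase, on geometries optimised at B3LYP-D3(BJ)/def2-SVP. Between B3LYP/def2-SVP and B3LYP-D3(BJ)/def2-SVP this step's barrier moves by -4.8 kcal/mol: from 7.2 kcal/mol to 2.4 kcal/mol. Of its class 32 steps are computed alike: for them that move has a median of -5.5 kcal/mol, and eight of ten lie between -6.8 kcal/mol and -4.6 kcal/mol: this step lies inside that span. In eight of ten or more of these steps the class's median, added to the barrier at B3LYP/def2-SVP, gave the barrier at B3LYP-D3(BJ)/def2-SVP to within 1.3 kcal/mol: on a next step of the class computed alike allow for that much. On this step itself 7.2 kcal/mol with the median added gives 1.7 kcal/mol, 0.7 kcal/mol from the 2.4 kcal/mol at B3LYP-D3(BJ)/def2-SVP: within that allowance; without the median added the miss is 4.8 kcal/mol; this step is itself among the 32 steps counted.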